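Two molecules, and I start with what sits on them. First `C[C:9](C)=[N+:6]=[N-:8]`. C9 carries two methyl groups and is joined to N6. N6 is joined to the terminal N8. The drawing puts a plus charge on N6 and a minus charge on N8. Then `C[C:5](C1CCC1)=[CH2:2]`. C5 carries a methyl group and a cyclobutyl ring, and it has no hydrogen. C2 is a bare methylene end with two hydrogens.

Now the ends. The diazo unit offers C9 and N8. The double bond offers C5 and C2. Each end needs a partner, and I count exactly two ways to pair them.

One way is the substituted carbon at nitrogen path: `C[C:9](C)=[N+:6]=[N-:8].C[C:5](C1CCC1)=[CH2:2]>>C[C:9]1(C)[N:6]=[N:8][C@@:5](C)(C2CCC2)[CH2:2]1`. C9-C2 forms and N8-C5 forms. That gives `C[C:9]1(C)[CH2:2][C@:5](C)(C2CCC2)[N:8]=[N:6]1`. Here the methylene carbon ends up between C9 and C5, and C5 sits directly on nitrogen.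

The other way is the substituted carbon at carbon path: `C[C:9](C)=[N+:6]=[N-:8].C[C:5](C1CCC1)=[CH2:2]>>C[C:9]1(C)[N:6]=[N:8][CH2:2][C@@:5]1(C)C1CCC1`. C9-C5 forms and N8-C2 forms. That gives `C[C:9]1(C)[N:6]=[N:8][CH2:2][C@@:5]1(C)C1CCC1`. Here C9 and C5 end up as neighbours, each with no hydrogen, and the methylene carbon sits on nitrogen.

Each pairing makes one carbon-carbon bond and one carbon-nitrogen bond. Each closes a five-membered ring of C9, N6, N8 and the two alkene carbons. So the bond types are the same, and the fork lies only in which alkene carbon meets which end.

Before any number, I listen to a forecaster who saw only the structures. The forecaster reasoned that C9 would be the nucleophilic end of the diazo unit. It reasoned that the occupied orbital of the diazo partner would pair with the empty orbital of the alkene. It thought that this empty orbital would have its larger lobe on C2. The forecaster expected that C9 should therefore bond to C2 and that N8 should bond to C5. The forecaster argued that joining C9 to C5 would put two quaternary centres next to each other across a long, poorly formed bond. The forecaster expected that the small nitrogen end could approach C5 with ease. The forecaster judged that both arguments would favour the substituted carbon at nitrogen path with the lower barrier. It also guessed a size for the gap between the two barriers.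

The level is ωB97M-V/def2-TZVP//B3LYP-D3(BJ)/def2-SVP in the gas phase, the energies are given in electronic energy and a barrier is counted from the separated molecules, unless something else is named. On the two barriers, the blind forecast that the substituted carbon at nitrogen path would have the lower barrier holds: the barrier in electronic energy above the separated molecules at ωB97M-V/def2-TZVP//B3LYP-D3(BJ)/def2-SVP in the gas phase on the substituted carbon at nitrogen path, 12.7 kcal/mol, is lower than that on the substituted carbon at carbon path, 17.9 kcal/mol. The blind forecast of 4.0 kcal/mol for the gap by which the substituted carbon at nitrogen path would lie below the other, both barriers taken in electronic energy above the separated molecules at ωB97M-V/def2-TZVP//B3LYP-D3(BJ)/def2-SVP in the gas phase, came out 1.2 kcal/mol too small, which counts as a hit.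

Now I walk into each saddle point, and I want the geometry. Bond orders are Wiberg bond orders in the IAO basis, at B3LYP-D3(BJ)/def2-SVP. I take the substituted carbon at nitrogen path. Its saddle point shows 2.26 Å for C9-C2 and 2.31 Å for N8-C5 at the transition state of the substituted carbon at nitrogen path. I ask how far each bond has come. C9-C2 has covered 33% of the way to its product bond order, and N8-C5 has covered 27% of the way to its product bond order.

I turn to the substituted carbon at carbon path. Its saddle point has 2.35 Å for C9-C5 and 2.17 Å for N8-C2 at the transition state of the substituted carbon at carbon path. C9-C5 has covered 35% of the way to its product bond order, and N8-C2 has covered 35% of the way to its product bond order. At the transition state of the substituted carbon at carbon path, N8-C2 and C9-C5 are about equally far along.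

Where on the way do these two saddle points stand? The transition state is early in both paths.

I commit to the comparison now. The substituted carbon at nitrogen path is favoured over the substituted carbon at carbon path, of the paths computed. In numbers, the barrier in electronic energy above the separated molecules at ωB97M-V/def2-TZVP//B3LYP-D3(BJ)/def2-SVP in the gas phase of the substituted carbon at carbon path lies 5.2 kcal/mol above that of the substituted carbon at nitrogen path.

Next I look at the two products. The reaction energy in electronic energy between the separate, relaxed molecules of the two sides at ωB97M-V/def2-TZVP//B3LYP-D3(BJ)/def2-SVP in the gas phase on the substituted carbon at carbon path, -39.4 kcal/mol, is higher than that on the substituted carbon at nitrogen path, -45.0 kcal/mol.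

One check remains on the same two saddle points. The barrier in electronic energy above the separated molecules at B3LYP-D3(BJ)/def2-SVP in the gas phase on the substituted carbon at carbon path, 14.1 kcal/mol, is higher than that on the substituted carbon at nitrogen path, 9.4 kcal/mol.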